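Look at this step with me, class: `FC(F)(F)[C:8]#[N+:6][O-:9].CSC1=CC(=O)[CH:7]=[CH:5]C1=O>>CSC1=CC(=O)[C@@H:7]2[C:8](C(F)(F)F)=[N:6][O:9][C@@H:5]2C1=O`. Seeing these structures, the forecaster thought that the trifluoromethyl group on C8 would drain electron density from the dipole. As drawn, from left to right, this step is a 1,3-dipolar cycloaddition of a nitrile oxide to an alkene. Partner A is `[O-:9][N+:6]#[C:8]C(F)(F)F`, which bears N6, C8 and O9, and partner B is `CSC1=CC(=O)[CH:7]=[CH:5]C1=O`, which bears C5 and C7.

Now read the drawing with me. C8 carries the trifluoromethyl group and is joined to N6, which is joined to O9. C5 and C7 are the two ends of a ring double bond, and each of them stands next to a carbonyl group. The methylthio group sits on the other double bond of that six-membered ring. Two bonds form, C8-C7 and O9-C5, and a new ring of five atoms closes.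

What barrier should you expect from that? The forecaster reasoned that the dipole would be a rather electrophilic partner. The forecaster also reasoned that the alkene flanked by two carbonyl groups would be strongly electron-poor. It reasoned that neither partner would be a good donor, which should keep the barrier from being very low. The forecaster judged that a small linear dipole and a flat alkene should pay a small geometric penalty. From that balance the forecaster inferred a figure for the barrier.

And the bonds at the saddle point? The forecaster reasoned that the methylthio group would donate into the carbonyl group next to C7, so the two ends of the alkene should be electronically unequal. The forecaster expected C8-C7 to be the shorter of the two partial bonds, with O9-C5 trailing. And where on the path should the saddle point sit? The forecaster reasoned that trading two pi bonds for two sigma bonds would be strongly exothermic, and that long forming bonds should place the saddle point early.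

So what does the calculation say, and what do you make of it item by item? The path runs in one stage. Go to the carbon-carbon bond: the optimised structure has C8-C7 at 2.15 Å at the transition state, with C8-C7 at 1.52 Å at the product end of the path. The blind forecast of 2.20 Å for C8-C7 at the transition state came out 0.05 Å too long, which counts as a hit. Now the carbon-oxygen bond, where you find O9-C5 at 2.40 Å, with O9-C5 at 1.47 Å at the product end of the path. The blind forecast of 2.45 Å for O9-C5 at the transition state came out 0.05 Å too long, which counts as a hit.

How far have the bonds come? By bond order is meant the Wiberg bond order in the IAO basis, by charge the IAO charge, at B3LYP-D3(BJ)/def2-SVP. Among the bonds already present in the partners, the saddle point shows a C8-N6 bond order of 2.07 at the transition state, a C7-C5 bond order of 1.54 and an O9-N6 bond order of 1.48. For the forming pair, the bond order of O9-C5 at the transition state, 0.19, is smaller than that of C8-C7, 0.31. C8-C7 stands at 32% of its change in bond order at the transition state, and O9-C5 stands at 21% of its change in bond order. On average the two forming bonds stand at 27% of their change in bond order, and the pair carries a synchronicity of 0.80 at the transition state. The blind forecast that the transition state would be early holds: the saddle point is early.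

That leaves the energies. What follows is enthalpy at B3LYP-D3(BJ)/def2-TZVP on geometries from B3LYP-D3(BJ)/def2-SVP in the gas phase, with each barrier counted from the separated molecules, wherever nothing else is named. Look at the frontier orbitals: partner A brings the HOMO of partner A at -8.3 eV at B3LYP-D3(BJ)/def2-SVP, and partner B brings the LUMO of partner B at -3.5 eV at B3LYP-D3(BJ)/def2-SVP. The gap from the HOMO of partner B to the LUMO of partner A at B3LYP-D3(BJ)/def2-SVP, 5.8 eV, is larger than the gap from the HOMO of partner A to the LUMO of partner B at B3LYP-D3(BJ)/def2-SVP, 4.8 eV. Between the two sides of the drawn step stands a -31.4 kcal/mol reaction energy in enthalpy between the separate, relaxed molecules of the two sides at B3LYP-D3(BJ)/def2-TZVP//B3LYP-D3(BJ)/def2-SVP in the gas phase. And how high is the climb? The calculation gives an 8.9 kcal/mol barrier in enthalpy above the separated molecules at B3LYP-D3(BJ)/def2-TZVP//B3LYP-D3(BJ)/def2-SVP in the gas phase. The blind forecast of 12.0 kcal/mol for the barrier in enthalpy above the separated molecules at B3LYP-D3(BJ)/def2-TZVP//B3LYP-D3(BJ)/def2-SVP in the gas phase came out 3.1 kcal/mol too high. This step's reaction energy is better taken from ωB97M-V/def2-TZVP, which on the same geometries gives -43.6 kcal/mol in enthalpy.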